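In `[CH:8]#[N+:2][NH-:6].CC(=O)C1=CC(=O)[CH:4]=[CH:7]C1=O>>CC(=O)C1=CC(=O)[C@@H:4]2[CH:8]=[N:2][NH:6][C@@H:7]2C1=O`, two bonds have to be made, C8-C4 and N6-C7, and none of the drawn bonds has to be broken outright: C8-N2 drops from a triple to a double bond, and C4-C7 drops to a single bond. The step drawn here, read from left to right, is a 1,3-dipolar cycloaddition of a nitrile imine to an alkene.

The nitrile imine `[CH:8]#[N+:2][NH-:6]` is a chain of three heavy atoms. C8 carries one hydrogen and is triply bonded to N2, which bears the formal positive charge and no hydrogen. N2 is singly bonded to N6, which bears one hydrogen and the formal negative charge. These two hydrogens are the only substituents on the chain.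

The alkene `CC(=O)C1=CC(=O)[CH:4]=[CH:7]C1=O` is an acetyl-substituted para-benzoquinone: a six-membered carbon ring with two ring carbonyl groups opposite each other and two ring carbon-carbon double bonds. One of these is C4-C7. Each of C4 and C7 bears one hydrogen and is bonded to a ring carbonyl carbon. The other double bond joins the ring carbon that bears the acetyl group to a ring carbon with one hydrogen. The acetyl-bearing carbon is bonded to the carbonyl carbon attached to C7, so the acetyl group stands on the side of C7. The two ends of the chain are thus paired with distinct alkene carbons: C8 with C4, and N6 with C7.

The product has a new five-membered ring of C4, C8, N2, N6 and C7, fused to the six-membered ring along C4-C7. C8 and N6 each still bear one hydrogen, N2 bears none, and C4 and C7 are drawn as stereocentres, each with one hydrogen. The formal charges are gone.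

Gas phase, electronic energies, barriers from the complex of the two partners; the geometries come from B3LYP-D3(BJ)/def2-SVP. At B3LYP-D3(BJ)/def2-SVP the saddle point lies 3.4 kcal/mol below the separated molecules and above the complex to which they first bind, 10.2 kcal/mol below them: the barriers here count from that complex. One caution: in a basis of this size each partner borrows the other's basis functions once the two are close, which lowers the complex and the transition state by a few kcal/mol against the separated molecules (basis-set superposition). +0.6 kcal/mol: by so much this step's barrier moves from B3LYP-D3(BJ)/def2-SVP, 6.8 kcal/mol, to B3LYP-D3(BJ)/def2-TZVP, 7.4 kcal/mol. For that change the class's median is +0.7 kcal/mol over 285 steps computed alike; eight of ten lie between +0.1 kcal/mol and +1.5 kcal/mol; this step lies inside that span. Add the class's median to a barrier at B3LYP-D3(BJ)/def2-SVP: in eight of ten or more of these steps the sum lay within 0.8 kcal/mol of the barrier at B3LYP-D3(BJ)/def2-TZVP; on a next step of the class allow for as much. For this step the sum is 7.5 kcal/mol and the barrier at B3LYP-D3(BJ)/def2-TZVP 7.4 kcal/mol: 0.1 kcal/mol apart, within the allowance; with nothing added the two barriers lie 0.6 kcal/mol apart; this step is itself among the 285 steps counted.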